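I start with what is drawn. One molecule is `COCc1ccc[n:6]c1`: a six-membered ring with a single ring nitrogen, N6. A methoxymethyl group sits on a ring carbon, one carbon removed from N6. N6 itself carries no substituent. The other molecule is `CO[CH2:7][Br:8]`. Its C7 carries Br8, a methoxy oxygen and two hydrogens. Both molecules are neutral as drawn.

I write the step down: `COCc1ccc[n:6]c1.CO[CH2:7][Br:8]>>COCc1ccc[n+:6]([CH2:7]OC)c1.[Br-:8]`. The right side holds a ring cation with its formal charge on N6, and a bromide anion. So N6-C7 forms and C7-Br8 breaks. That is my list of bonds, and I keep to it.

The step drawn here, read from left to right, is a Menshutkin-type alkylation of an azine at nitrogen by an alkyl halide.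

How high should the climb be? The forecaster reasoned that the oxygen on C7 would donate a lone pair into the carbon as it became electron-deficient. It expected oxocarbenium character at the transition state. The forecaster judged the ring nitrogen an ordinary nucleophile of moderate strength. It thought the methoxymethyl group electronically neutral. Bromide should leave easily, and the polar medium should carry the separating charges well. The forecaster concluded that the barrier would be low for a neutral nucleophile. It reasoned that strong solvation of bromide and a delocalized ring cation would make the reaction energy moderately negative.

Now I need real energies. Unless something else is named, an energy here is an electronic energy at ωB97M-V/def2-TZVP on geometries from B3LYP-D3(BJ)/ma-def2-SVP (with p functions on hydrogen) in a conductor-like polarizable continuum model of acetonitrile, and a barrier is counted from the separated molecules; the geometries were optimised in that medium too.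

I begin with the bare saddle point. The calculation gives a barrier in electronic energy above the separated molecules at ωB97M-V/def2-TZVP//B3LYP-D3(BJ)/ma-def2-SVP (with p functions on hydrogen) in a conductor-like polarizable continuum model of acetonitrile that comes to 5.0 kcal/mol. Concerning this climb, the blind forecast of 10.0 kcal/mol for the barrier in electronic energy above the separated molecules at ωB97M-V/def2-TZVP//B3LYP-D3(BJ)/ma-def2-SVP (with p functions on hydrogen) in a conductor-like polarizable continuum model of acetonitrile lies 5.0 kcal/mol over the calculated value.

That is one number for one saddle point, and I go on to the next kind of energy. Next I have a barrier in electronic energy with zero-point energy above the separated molecules at ωB97M-V/def2-TZVP//B3LYP-D3(BJ)/ma-def2-SVP (with p functions on hydrogen) in a conductor-like polarizable continuum model of acetonitrile that comes to 5.2 kcal/mol. Going from electronic energy to electronic energy with zero-point energy at B3LYP-D3(BJ)/ma-def2-SVP (with p functions on hydrogen) in a conductor-like polarizable continuum model of acetonitrile moves the barrier, counted from the separated molecules, by 0.1 kcal/mol, which counts as about the same.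

The enthalpy of activation is the difference in enthalpy between the transition state and the separated reactants, so it carries zero-point and thermal terms on top of the electronic energy. Here I write down a barrier in enthalpy above the separated molecules at ωB97M-V/def2-TZVP//B3LYP-D3(BJ)/ma-def2-SVP (with p functions on hydrogen) in a conductor-like polarizable continuum model of acetonitrile that comes to 5.7 kcal/mol. Going from electronic energy to enthalpy at B3LYP-D3(BJ)/ma-def2-SVP (with p functions on hydrogen) in a conductor-like polarizable continuum model of acetonitrile moves the barrier, counted from the separated molecules, by 0.7 kcal/mol, which counts as about the same.

Free energy is my next stop. The harmonic treatment gives a barrier in free energy (harmonic, 1 atm) above the separated molecules at ωB97M-V/def2-TZVP//B3LYP-D3(BJ)/ma-def2-SVP (with p functions on hydrogen) in a conductor-like polarizable continuum model of acetonitrile that comes to 14.7 kcal/mol. Going from electronic energy to free energy (harmonic, 1 atm) at B3LYP-D3(BJ)/ma-def2-SVP (with p functions on hydrogen) in a conductor-like polarizable continuum model of acetonitrile raises the barrier, counted from the separated molecules, by 9.7 kcal/mol. I change the standard state and note a barrier in free energy (harmonic, 1 M) above the separated molecules at ωB97M-V/def2-TZVP//B3LYP-D3(BJ)/ma-def2-SVP (with p functions on hydrogen) in a conductor-like polarizable continuum model of acetonitrile that comes to 12.8 kcal/mol.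

The low modes are the last thing to change. Their treatment after Grimme yields a barrier in free energy (low modes after Grimme, 1 atm) above the separated molecules at ωB97M-V/def2-TZVP//B3LYP-D3(BJ)/ma-def2-SVP (with p functions on hydrogen) in a conductor-like polarizable continuum model of acetonitrile that comes to 16.9 kcal/mol. With the standard state changed once again, I arrive at a barrier in free energy (low modes after Grimme, 1 M) above the separated molecules at ωB97M-V/def2-TZVP//B3LYP-D3(BJ)/ma-def2-SVP (with p functions on hydrogen) in a conductor-like polarizable continuum model of acetonitrile that comes to 15.0 kcal/mol.

Where does the step lead? I take the separate molecules of each side. I get a reaction energy in electronic energy between the separate, relaxed molecules of the two sides at ωB97M-V/def2-TZVP//B3LYP-D3(BJ)/ma-def2-SVP (with p functions on hydrogen) in a conductor-like polarizable continuum model of acetonitrile that comes to -17.3 kcal/mol. The blind forecast of -12.0 kcal/mol for the reaction energy in electronic energy between the separate, relaxed molecules of the two sides at ωB97M-V/def2-TZVP//B3LYP-D3(BJ)/ma-def2-SVP (with p functions on hydrogen) in a conductor-like polarizable continuum model of acetonitrile lies 5.3 kcal/mol over the calculated value. I also get a reaction energy in electronic energy between the minima at the two ends of the path at ωB97M-V/def2-TZVP//B3LYP-D3(BJ)/ma-def2-SVP (with p functions on hydrogen) in a conductor-like polarizable continuum model of acetonitrile that comes to -21.1 kcal/mol. I finish with a reaction energy in electronic energy between the minima at the two ends of the path at B3LYP-D3(BJ)/ma-def2-SVP (with p functions on hydrogen) in a conductor-like polarizable continuum model of acetonitrile that comes to -23.5 kcal/mol.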